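On seeing `C=[C:2](N)[C:6](=[O:3])[CH:7]=[C:8](N)N` beside `C=[C:2](N)[C:8](N)(N)[CH:7]=[C:6]=[O:3]`, the forecaster thought of a carbon group that migrates from one end of a three-carbon frame to the other. The drawn structures say this much. The aminovinyl group is attached through C2. In the reactant C2 is bonded to the carbonyl carbon C6, which also carries O3 and is joined to C7. C7 is doubly bonded to C8, and C8 bears two amino groups. In the product C2 stands on C8, and the atoms C7, C6 and O3 make up a cumulated unit. The bond C6-C2 breaks and the bond C8-C2 forms. The bond C8-C7 drops to a single bond, and C6-C7 rises to a double bond.

The forecaster pictured C2 as a bridge between C6 and C8 at the saddle point. It reasoned that the two amino groups on C8 and the carbonyl group stabilise the reactant through conjugation, and that this stabilisation would be lost in the product. The step should therefore cost energy in the forecaster's view, and the transition state was expected to lie late. From that position the forecaster inferred that the forming bond should be the shorter of the two partial bonds, and that both should be stretched beyond ordinary single bonds. For the barrier the forecaster argued in two directions. The amino groups could support some charge separation at the saddle point, and that was expected to ease the migration. The forecaster thought that such charge separation would stay costly where no solvent surrounds the molecule, and that a shift of carbon across three atoms in a single event would remain difficult in itself. The barrier was accordingly expected to be high.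

The geometry comes first. Four of the five labelled atoms form a ring at the saddle point, while O3 lies outside it. The breaking bond starts with C6-C2 at 1.53 Å at the reactant end of the path, and the optimised saddle point has C6-C2 at 2.05 Å at the transition state. For this bond, the forecast of 2.20 Å for C6-C2 came out 0.15 Å too long, which counts as a hit. The new bond is found with C8-C2 at 2.06 Å, on its way to C8-C2 at 1.54 Å at the product end of the path. The blind forecast of 2.10 Å for C8-C2 at the transition state came out 0.04 Å too long, which counts as a hit.

The next question is how far the bonding has moved at that geometry. In what follows, the charges are IAO charges and the bond orders are of Wiberg's kind, in the IAO basis, at B3LYP-D3(BJ)/def2-SVP. The analysis assigns a bond order of 0.35 for C6-C2 at the transition state and a bond order of 0.41 for C8-C2. Along the frame it gives a bond order of 1.58 for C6-C7, a bond order of 1.01 for C8-C7 and a bond order of 1.84 for C6-O3. Counted as progress, C6-C2 has made 64% of its change in bond order, and C8-C2 has made 43% of its change in bond order. In addition, on average the two forming and breaking bonds stand at 53% of their change in bond order. Where the saddle point lies along the path is thereby addressed: the blind forecast that the transition state would be late does not hold: the transition state is central.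

What remains is the height of the saddle point. As a convention, the level is ωB97M-V/def2-TZVP//B3LYP-D3(BJ)/def2-SVP in the gas phase and the energies are given in electronic energy, unless something else is named; a barrier is counted from the minimum at the reactant end of the path. The product end of the path is reached with a reaction energy of 18.5 kcal/mol in electronic energy between the minima at the two ends of the path at ωB97M-V/def2-TZVP//B3LYP-D3(BJ)/def2-SVP in the gas phase. The calculation finds a barrier in electronic energy above the minimum at the reactant end of the path at ωB97M-V/def2-TZVP//B3LYP-D3(BJ)/def2-SVP in the gas phase that comes to 65.4 kcal/mol. Against this number, the blind forecast of 45.0 kcal/mol for the barrier in electronic energy above the minimum at the reactant end of the path at ωB97M-V/def2-TZVP//B3LYP-D3(BJ)/def2-SVP in the gas phase came out 20.4 kcal/mol too low.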